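Bonds to make and to change in `CC(=O)[CH:3]=[N+:4]=[N-:2].C[C:7](C)=[S:6]>>CC(=O)[C@@H:3]1[N:4]=[N:2][C:7](C)(C)[S:6]1`: C3-S6 and N2-C7 are the two that form, C3-N4 and S6-C7 are drawn double on the left and single on the right, and nothing breaks outright.

As drawn, from left to right, this step is a 1,3-dipolar cycloaddition of a diazo compound to a thiocarbonyl group.

The diazo compound `CC(=O)[CH:3]=[N+:4]=[N-:2]` is a short chain: a methyl group on a ketone carbonyl, then C3, which bears one hydrogen, then N4 and N2 at the end. As drawn, C3 is double-bonded to N4, N4 is double-bonded to N2, N4 carries the formal plus charge and the terminal N2 carries the formal minus charge. The partner `C[C:7](C)=[S:6]` has S6 double-bonded to C7, and C7 bears two methyl groups.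

C3-S6 joins the substituted carbon of the diazo compound to the sulfur of the partner. N2-C7 joins the terminal nitrogen to the thiocarbonyl carbon. Each molecule gives up a double bond: C3-N4 drops to a single bond, and S6-C7 drops to a single bond. N4-N2 is drawn as a double bond on both sides of the arrow. The acetyl group on C3 and the two methyl groups on C7 keep their own bonds as drawn.

The product `CC(=O)[C@@H:3]1[N:4]=[N:2][C:7](C)(C)[S:6]1` is one neutral molecule with a new five-membered ring, running C3, N4, N2, C7, S6 and back to C3. C3 now bears hydrogen, the acetyl group, N4 and S6, and is drawn as a stereocentre; C7 bears its two methyl groups, N2 and S6.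

Gas phase, electronic energies, barriers from the separated molecules; the geometries come from B3LYP-D3(BJ)/def2-SVP. This step's barrier reads 6.0 kcal/mol at B3LYP-D3(BJ)/def2-SVP and 9.8 kcal/mol at B3LYP-D3(BJ)/def2-TZVP, a move by +3.8 kcal/mol. Among the 34 steps of its class computed alike the median move is +3.1 kcal/mol; between +2.2 kcal/mol and +4.0 kcal/mol lie eight of ten: this step lies inside that span. Add the class's median to a barrier at B3LYP-D3(BJ)/def2-SVP: in eight of ten or more of these steps the sum lay within 0.9 kcal/mol of the barrier at B3LYP-D3(BJ)/def2-TZVP; on a next step of the class allow for as much. On this step itself 6.0 kcal/mol with the median added gives 9.1 kcal/mol, 0.7 kcal/mol from the 9.8 kcal/mol at B3LYP-D3(BJ)/def2-TZVP: within that allowance; with nothing added the two barriers lie 3.8 kcal/mol apart; this step is one of the 34 steps counted.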